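`C[N@+:3](c1ccco1)([CH2:4][C:9]#[CH:6])[O-:1]>>C[N:3](c1ccco1)[O:1][CH:6]=[C:9]=[CH2:4]`

`C[N@@+:3](CC#N)([CH2:4][C:9]#[CH:6])[O-:1]>>C[N:3](CC#N)[O:1][CH:6]=[C:9]=[CH2:4]`

Each of the two reactions drawn here, read from left to right, is a [2,3] shift of propargylamine N-oxides to O-allenyl hydroxylamines.

The 2-furyl member and the cyanomethyl member share the same reacting framework. In each reactant, N3 carries a formal positive charge and four substituents: O1, which bears a formal negative charge, a methyl group, a propargyl group and the group that varies. The propargyl group is joined to N3 through its methylene carbon C4; C4 is bonded to C9, and C9 is triply bonded to the terminal carbon C6. In both reactions, C6-O1 forms and C4-N3 breaks, while the nitrogen-oxygen bond stays in place. C9-C4, a single bond in the reactant, is a double bond in the product, and C6-C9, a triple bond in the reactant, is also a double bond there. The one group that is changed stands on N3, an atom that loses a bond: in the 2-furyl member it is a furan ring bound through the ring carbon next to the ring oxygen, and in the cyanomethyl member it is a methylene carbon bearing a cyano group. Each product is an uncharged hydroxylamine with an allenyl group on O1, and its N3 carries the methyl group and the varied group.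

Every barrier below is computed at B3LYP-D3(BJ)/def2-SVP in the gas phase; a barrier means, for both members, the height above the reactant at its lowest located minimum; at 1.0 kcal/mol or less a gap counts as too close to call; both kinds of energy are computed on one set of geometries, optimised at B3LYP-D3(BJ)/def2-SVP, with the harmonic frequencies from there; to get the zero-point-corrected energy, the harmonic vibrations' zero-point energy is added to the electronic energy.

In electronic energy the barrier is 10.8 kcal/mol for the 2-furyl member and 13.8 kcal/mol for the cyanomethyl member: the two lie 3.0 kcal/mol apart, and the 2-furyl member has the lower barrier.

The barriers in the zero-point-corrected energy are 9.1 kcal/mol for the 2-furyl member and 12.2 kcal/mol for the cyanomethyl member, a gap of 3.1 kcal/mol with the 2-furyl member as the lower.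

The change from electronic energy to the zero-point-corrected energy moves the 2-furyl member's barrier by -1.7 kcal/mol and the cyanomethyl member's by -1.6 kcal/mol; with its sign, as the cyanomethyl member's barrier less the 2-furyl member's, the gap reads +3.0 kcal/mol and then +3.1 kcal/mol: a move of 0.1 kcal/mol.

Among 46 counted pairs that 36 reactions of the class form, barriers move by 1.7 kcal/mol in the median, gaps by 0.1 kcal/mol, each taken without its sign; in eight of ten pairs the gap moves by 0.1 kcal/mol at most; where the gap is called in electronic energy, in 18 pairs, the order holds in the zero-point-corrected energy in 16, turns in none and is too close to call in 2; this pair is one of those counted.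

As for a further pair of this class, what the gap is in electronic energy serves as the estimate in the zero-point-corrected energy, and eight of ten stay within 0.1 kcal/mol of that; a barrier by itself moves by 1.7 kcal/mol in the median, at least twice as far as a gap (0.1 kcal/mol); the 0.1 kcal/mol comes from the spread of the gaps' moves and says nothing of the error of the harmonic treatment.

Here the gap moves by 0.1 kcal/mol, which is within the allowance of 0.1 kcal/mol; and the order stands: the lower barrier is the 2-furyl member's in electronic energy and in the zero-point-corrected energy.

How often such an estimate holds was counted on some computed cases of the class; for further cases it may hold less often.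

Outside that comparison, on the same geometries, the more reliable ωB97M-V/def2-TZVP gives electronic barriers of 21.1 kcal/mol for the 2-furyl member and 22.5 kcal/mol for the cyanomethyl member.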